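`C[N:1]1[C:7](=[O:4])[C:5](=O)[C:9](Cl)=[C:2]1C1CCC1>>C/[N:1]=[C:2](\C1CCC1)[C:9](Cl)=[C:5]=O.[C-:7]#[O+:4]`

`C[N:1]1[C:7](=[O:4])[C:5](=O)[C:9](Cl)=[C:2]1c1c(F)c(F)c(F)c(F)c1F>>C/[N:1]=[C:2](\c1c(F)c(F)c(F)c(F)c1F)[C:9](Cl)=[C:5]=O.[C-:7]#[O+:4]`

The pair shown is made of two reactions of a single class: each time, from left to right as drawn, a loss of carbon monoxide from a pyrrole-2,3-dione to an imidoylketene.

The single change between the two structures is the group on C2: a cyclobutyl group in the cyclobutyl member, a pentafluorophenyl group in the pentafluorophenyl member. The left-hand side of each reaction is one molecule, built on a five-membered ring that carries two adjacent carbonyl groups. In that ring N1 is bonded to C2 and C7, C7 to C5, C5 to C9, and C9 to C2; O4 is the carbonyl oxygen on C7. The right-hand side is two molecules: an open chain running from N1 through C2 and C9 to C5, and carbon monoxide, made of C7 and O4. N1-C7 and C7-C5 are gone on the right-hand side, which leaves C7 bonded to O4 alone. C7-O4 rises to a triple bond as drawn. N1-C2 rises to a double bond, and C9-C2 drops to a single bond. C5-C9 rises to a double bond, and C5 keeps its own oxygen as the end of a ketene unit. The changed group stands on C2 on both sides. C2 is thus itself an atom whose bonds change; it is the direct neighbour of N1, one end of the broken N1-C7, and lies two bonds through C9 from C5, one end of the broken C7-C5.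

A difference of 1.0 kcal/mol or less is too close to call; above that, the lower reaction energy is the more negative or less positive one; in the solvent model no structure is relaxed again: reactants and products stand as optimised in the gas phase; the four reaction energies are electronic energies, computed at B3LYP-D3(BJ)/def2-SVP; for both members the reaction energy is taken between the separate, relaxed molecules of the two sides, right-hand side less left-hand side. In the gas phase the reaction energy of the cyclobutyl member is 48.6 kcal/mol and that of the pentafluorophenyl member 43.8 kcal/mol; the pentafluorophenyl member's reaction energy is the lower of the two, by 4.8 kcal/mol. Taken in a conductor-like polarizable continuum model of acetonitrile, the reaction energy is 54.2 kcal/mol in the cyclobutyl member's case and 48.3 kcal/mol in the pentafluorophenyl member's: the pentafluorophenyl member is lower in reaction energy by 5.9 kcal/mol. The pentafluorophenyl member's reaction energy less the cyclobutyl member's equals the energy of an exchange on paper, in which the pentafluorophenyl member's reaction runs forwards and the cyclobutyl member's backwards. Between the gas phase and the conductor-like model of acetonitrile the shifts in reaction energy are +5.6 kcal/mol for the cyclobutyl member, +4.5 kcal/mol for the pentafluorophenyl member; the difference was -4.8 kcal/mol and becomes -5.9 kcal/mol: a change of 1.1 kcal/mol. From 158 reactions of this class 252 pairs were formed and counted: a pair's difference changes by a median of 0.7 kcal/mol, against 4.5 kcal/mol for a reaction energy alone, both as sizes; in eight pairs out of ten the change is 1.5 kcal/mol or less; a lower member is named in the gas phase in 196 pairs; in the conductor-like model of acetonitrile that member stays lower in 174, gives way in 2, and the call is too close in 20; this pair is one of the pairs counted for the class. If a further pair from the class is to be judged, the difference in the gas phase is kept as the estimate in the conductor-like model of acetonitrile, with 1.5 kcal/mol either way covering eight cases out of ten; the lower member stays the lower in 174 of 196 pairs that can be ranked; single reaction energies are shifted at least twice as much, 4.5 kcal/mol against 0.7 kcal/mol in the median; what is measured is the change of medium, not the error of the continuum model. This pair's own difference changes by 1.1 kcal/mol between the two settings, within the rule's 1.5 kcal/mol; in the gas phase as in the conductor-like model of acetonitrile, the lower reaction energy belongs to the pentafluorophenyl member.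

How often such an estimate holds was counted on some computed cases of the class; for further cases it may hold less often.

The gas-phase reaction energies are better taken from ωB97M-V/def2-TZVP, which on the same geometries gives +39.5 kcal/mol for the cyclobutyl member and +33.5 kcal/mol for the pentafluorophenyl member.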